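`Fc1cccc([N:1]=[N+:7]=[N-:2])c1.N#C[C:4](C#N)=[CH2:3]>>N#C[C:4]1(C#N)[N:1](c2cccc(F)c2)[N:7]=[N:2][CH2:3]1`

`N#CC[N:1]=[N+:7]=[N-:2].N#C[C:4](C#N)=[CH2:3]>>N#CC[N:1]1[N:7]=[N:2][CH2:3][C:4]1(C#N)C#N`

As drawn, from left to right, either reaction is a 1,3-dipolar cycloaddition of an azide to an alkene.

The 3-fluorophenyl member and the cyanomethyl member differ in one group, the substituent on N1 of the azide; the alkene is the same in both. In the 3-fluorophenyl member, N1 is bonded to a carbon of a benzene ring, and the fluorine occupies the meta position of that ring. In the cyanomethyl member, N1 is bonded to a methylene carbon that carries a cyano group. Each azide is a chain of three nitrogen atoms: N1 is the substituted end, N7 is the formally positive centre, and N2 is the formally negative end. The alkene has a double bond between C4, which carries two cyano groups, and C3, a methylene end. In both reactions, two bonds form: N1-C4 and N2-C3. No bond breaks as drawn. N1-N7 drops to a single bond, and C4-C3 drops to a single bond. N7 and N2 are drawn doubly bonded on both sides of the reaction. The varied group stands directly on N1, an atom that gains a bond; the fluorine of the 3-fluorophenyl group and the cyano group of the cyanomethyl group lie further off. Each product is a neutral five-membered ring of N1, N7, N2, C3 and C4, with both cyano groups on C4 and the varied group on N1.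

No lower barrier is named where the two lie within 1.0 kcal/mol; each structure is the one optimised at B3LYP-D3(BJ)/def2-SVP, whatever the level of its energy; either member's barrier starts from the separated molecules; every barrier below is an electronic energy in the gas phase.

For the 3-fluorophenyl member the barrier at B3LYP-D3(BJ)/def2-SVP is 11.2 kcal/mol, for the cyanomethyl member it is 13.2 kcal/mol: the 3-fluorophenyl member has the lower barrier, by 2.0 kcal/mol.

At ωB97M-V/def2-TZVP, the 3-fluorophenyl member has a barrier of 18.3 kcal/mol and the cyanomethyl member one of 19.4 kcal/mol; between the two lies a gap of 1.1 kcal/mol, the 3-fluorophenyl member being the lower.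

Set against B3LYP-D3(BJ)/def2-SVP, ωB97M-V/def2-TZVP moves the 3-fluorophenyl member's barrier by +7.1 kcal/mol and the cyanomethyl member's by +6.2 kcal/mol; the gap, the cyanomethyl member's barrier less the 3-fluorophenyl member's, goes from +2.0 kcal/mol to +1.1 kcal/mol: a move of 0.9 kcal/mol.

With 490 pairs of 505 reactions of this class counted, the sizes of the moves have these medians: 6.2 kcal/mol for a barrier, 0.4 kcal/mol for a gap; for eight of ten gaps the move is 0.8 kcal/mol or less; among the 278 pairs with a called gap at B3LYP-D3(BJ)/def2-SVP the order is the same at ωB97M-V/def2-TZVP for 240, the other way round for none and too close to call for 38; this pair is one of those counted.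

As for a further pair of this class, the gap at ωB97M-V/def2-TZVP is estimated as the gap at B3LYP-D3(BJ)/def2-SVP, plus or minus 0.8 kcal/mol in eight cases of ten; a single barrier is another matter: its median move, 6.2 kcal/mol, is at least twice the gap's, 0.4 kcal/mol; these numbers leave aside how near either level comes to the truth.

Here the gap moves by 0.9 kcal/mol, which is beyond the allowance of 0.8 kcal/mol; and the order stands: the lower barrier is the 3-fluorophenyl member's at B3LYP-D3(BJ)/def2-SVP and at ωB97M-V/def2-TZVP.

How often such an estimate holds was counted on some computed cases of the class; for further cases it may hold less often.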